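`C[Si](C)(C)C[C:4]1=[CH:9][CH2:6][N:2]=[N:5][C@H:1]1C>>C[Si](C)(C)C/[C:4](=[CH:1]/C)[CH:9]=[CH2:6].[N:5]#[N:2]`

`C[Si](C)(C)O[C:4]1=[CH:9][CH2:6][N:2]=[N:5][C@H:1]1C>>C[Si](C)(C)O/[C:4](=[CH:1]/C)[CH:9]=[CH2:6].[N:5]#[N:2]`

One class holds both reactions shown: taken from left to right as drawn, either one is a retro-Diels-Alder loss of dinitrogen from a 3,6-dihydropyridazine to a diene.

The single change between the two structures is the group on C4: the (trimethylsilyl)methyl member carries a (trimethylsilyl)methyl group, bound through its methylene carbon, and the trimethylsiloxy member carries a trimethylsiloxy group, bound through its oxygen. On the left-hand side of each reaction stands one molecule with a six-membered ring. Its atoms run C1, N5, N2, C6, C9, C4 and back to C1, with double bonds at N2-N5 and C4-C9 and a methyl group on C1. On the right-hand side stand two molecules: dinitrogen, built from N2 and N5, and an open-chain diene whose carbon chain runs C6, C9, C4, C1. Both members share the same bond changes. C1-N5 and C6-N2 break, and no pair of atoms is newly joined. C1-C4 and C9-C6 rise to double bonds, C4-C9 drops to a single bond, and N2-N5 rises to a triple bond. On each side the changed group sits on C4, itself an atom whose bonds change, and C4 stands next to C1 and C9.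

A difference of 1.0 kcal/mol or less is too close to call; above that, the lower reaction energy is the more negative or less positive one; a reaction energy is, for both members, the difference between the separate, relaxed molecules of the two sides, left-hand side subtracted from right-hand side; the reaction energies compared are electronic ones, for the gas phase; the four numbers rest on the structures optimised at B3LYP-D3(BJ)/def2-SVP. The reaction energies at M06-2X/def2-TZVP are -35.1 kcal/mol (the (trimethylsilyl)methyl member) and -36.6 kcal/mol (the trimethylsiloxy member); the two differ by 1.5 kcal/mol, with the trimethylsiloxy member the lower. For the reaction energy at ωB97M-V/def2-TZVP the calculation returns -33.8 kcal/mol for the (trimethylsilyl)methyl member and -35.1 kcal/mol for the trimethylsiloxy member, so that the trimethylsiloxy member lies 1.3 kcal/mol lower. On paper, the trimethylsiloxy member's reaction forwards and the (trimethylsilyl)methyl member's backwards add up to an exchange, whose energy is the trimethylsiloxy member's reaction energy less the (trimethylsilyl)methyl member's. On going from M06-2X/def2-TZVP to ωB97M-V/def2-TZVP the reaction energy of the (trimethylsilyl)methyl member shifts by +1.3 kcal/mol, the one of the trimethylsiloxy member by +1.5 kcal/mol; with its sign, the difference is -1.5 kcal/mol before and -1.3 kcal/mol after the change, 0.2 kcal/mol apart. In this class, where 315 pairs of 253 reactions are counted, the median sizes are 1.2 kcal/mol for the shift of a reaction energy and 0.3 kcal/mol for the change of a difference; in eight pairs out of ten the change stays at 0.6 kcal/mol or less; ranking is possible at M06-2X/def2-TZVP for 227 pairs: at ωB97M-V/def2-TZVP the ranking comes out the same in 211, opposite in none, too close to call in 16; this pair is part of that count. Given a further pair from this class, no correction is applied: the difference at M06-2X/def2-TZVP is taken over at ωB97M-V/def2-TZVP, and eight times out of ten that misses by 0.6 kcal/mol or less; the ranking is kept in 211 of 227 ranked pairs; one reaction energy alone shifts by 1.2 kcal/mol in the median, at least double the 0.3 kcal/mol of a difference; the accuracy of either level is not what these counts test. For this pair the rule is off by 0.2 kcal/mol, a miss within the 0.6 kcal/mol that covers eight pairs in ten; at M06-2X/def2-TZVP as at ωB97M-V/def2-TZVP, the lower reaction energy belongs to the trimethylsiloxy member.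

How often such an estimate holds was counted on some computed cases of the class; for further cases it may hold less often.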